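Notes to self on the ring opening `C[N:4]1[N:7]=[C:3]=[CH:5][C:6]1=[CH2:8]>>C[N:4]=[N+:7]=[C-:3][CH:5]=[C:6]=[CH2:8]`.

On seeing the structures, the forecaster thought of the two cumulated double bonds at C3, and it reasoned that such a unit inside a small ring should sit at high energy. The forecaster argued that cutting the ring open would let the bend at C3 unwind. It reasoned that the open chain should gain a delocalised nitrile imine group next to an allene. With that much to be released, the forecaster expected a low barrier. It also expected an early transition state, and it reasoned that N4-C6 would need only a moderate stretch before the lone pair on N4 could relax into the nitrile imine arrangement. The forecaster thought the methyl group on N4 and the methylene end on C6 would cooperate with the opening.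

Now what can be read off the drawings. The reactant `[CH2:8]=[C:6]1[CH:5]=[C:3]=[N:7][N:4]1C` is a five-membered ring made of N4, N7, C3, C5 and C6. N4 carries the methyl group, and C6 carries the exocyclic methylene C8. In the product `[CH2:8]=[C:6]=[CH:5][C-:3]=[N+:7]=[N:4]C` there is no ring: the chain runs from the methyl-bearing N4 through N7 and C3 to C5, C6 and C8, with a formal positive charge on N7 and a formal negative charge on C3. One bond breaks, and that is N4-C6. C6-C5 rises to a double bond, so C5, C6 and C8 make up the allene. C5-C3 drops to a single bond, and N4-N7 rises to a double bond.

How stretched is the breaking bond at the saddle point? The optimised geometries show N4-C6 measuring 1.41 Å at the reactant end of the path and N4-C6 measuring 2.09 Å at the transition state. On that distance, the forecast of 1.95 Å for N4-C6 came out 0.14 Å too short, which counts as a hit.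

Next question: how far along is the electronic change at that geometry? For bookkeeping, the bond orders are of Wiberg's kind, in the IAO basis and the charges are IAO charges, at B3LYP-D3(BJ)/def2-SVP. The breaking bond keeps a bond order of 0.36 for N4-C6 at the transition state. Along the carbon chain the calculation has a bond order of 1.32 for C5-C3, a bond order of 1.54 for C6-C5 and a bond order of 1.88 for C6-C8. On the nitrogen side there is a bond order of 1.63 for N7-C3. For the nitrogen that lets go, the charges are N4 with a charge of 0.03 e at the reactant end of the path and N4 with a charge of -0.12 e at the transition state. Its former partner is C6 with a charge of 0.08 e at the reactant end of the path and C6 with a charge of 0.08 e at the transition state. As a share of the whole change, N4-C6 has made 69% of its change in bond order. About the shape of the profile, the path runs in one stage. The blind forecast that the transition state would be early does not hold: the transition state is late.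

Last come the energies. Convention for these notes: barriers are counted from the minimum at the reactant end of the path; unless something else is named they are given in electronic energy, in the gas phase, at M06-2X/def2-TZVP//B3LYP-D3(BJ)/def2-SVP. Between ring and open chain the computation yields a reaction energy in electronic energy between the minima at the two ends of the path at M06-2X/def2-TZVP//B3LYP-D3(BJ)/def2-SVP in the gas phase that comes to -6.9 kcal/mol. Getting over the saddle point costs a barrier of 31.4 kcal/mol in electronic energy above the minimum at the reactant end of the path at M06-2X/def2-TZVP//B3LYP-D3(BJ)/def2-SVP in the gas phase. Concerning that height, the blind forecast of 10.0 kcal/mol for the barrier in electronic energy above the minimum at the reactant end of the path at M06-2X/def2-TZVP//B3LYP-D3(BJ)/def2-SVP in the gas phase came out 21.4 kcal/mol too low.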